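`COc1cccc([C:9]([C:4](C)=[CH2:1])=[N+:8]=[N-:7])c1`

At the saddle point of this step, how much of the new bond between N7 and C1 is already there? Keep that question in mind while you read the drawing with me. Here is the step, with the reacting atoms labelled: `COc1cccc([C:9]([C:4](C)=[CH2:1])=[N+:8]=[N-:7])c1>>COc1cccc([C:9]2=[C:4](C)[CH2:1][N:7]=[N:8]2)c1`. As drawn, from left to right, this step is a 1,5-electrocyclisation of a vinyldiazo compound to a 3H-pyrazole.

Take the left side of the arrow. C9 carries the aromatic ring with its methoxy group, and it holds the diazo unit, with N8 attached to it and N7 at the open end. C9 is also joined to C4, which bears a methyl group and a double bond to the methylene end, C1. Now the right side. What has become of the open end of the chain? N7 has reached C1, and the chain has closed on itself. The product carries a five-membered ring.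

Which bonds have to change? C1-N7 forms, and it is the one new bond in the drawing. C4-C9 rises to a double bond, and C1-C4 and C9-N8 each drop to a single bond. N8-N7 is drawn double on both sides of the arrow. So what is open? How close do N7 and C1 come at the transition state? How far have the neighbouring bonds moved by then? Which end of the new bond gives up electrons on the way there?

One word on terms before we answer: by bond order is meant the Wiberg bond order in the IAO basis, by charge the IAO charge, at B3LYP-D3(BJ)/def2-SVP.

The transition state has a single imaginary frequency of 510i cm-1. How close are the two atoms there? The optimised structure has a C1-N7 distance of 2.21 Å at the transition state, and the finished ring has a C1-N7 distance of 1.46 Å at the product end of the path. How much bond is that? The saddle point shows C1-N7 with a bond order of 0.42 at the transition state, and C1-N7 has made 38% of its change in bond order. And the neighbours? Along the chain you find C4-C9 with a bond order of 1.33, C1-C4 with a bond order of 1.45 and N8-N7 with a bond order of 2.12.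

Now the electrons. The methylene end carries -0.32 e on C1 at the reactant end of the path, and then -0.35 e on C1 at the transition state. The nitrogen end carries -0.12 e on N7 at the reactant end of the path, and then -0.09 e on N7 at the transition state.

Where does this point lie between the two ends? This is an early transition state. What about the course of the bond changes? Along the path the bonds change in one stage.

That leaves the energy: how high is the climb, and where does the step end? Barriers are counted from the minimum at the reactant end of the path; unless something else is named they are given in enthalpy, in the gas phase, at PBE0-D3(BJ)/def2-SVP//B3LYP-D3(BJ)/def2-SVP. The climb comes out as a 21.2 kcal/mol barrier in enthalpy above the minimum at the reactant end of the path at PBE0-D3(BJ)/def2-SVP//B3LYP-D3(BJ)/def2-SVP in the gas phase. The step closes with a reaction energy of -15.9 kcal/mol in enthalpy between the minima at the two ends of the path at PBE0-D3(BJ)/def2-SVP//B3LYP-D3(BJ)/def2-SVP in the gas phase.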